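`N12CCC/C(C1=NO[C@]2([CH2:3][N:5]([CH3:2])[C:4](=[O:1])[CH3:6])c1ccc(cc1)F)=C\c1cc(OC)c(-n2cc(C)nc2)cc1`

The carbonyl carbon C4 carries the oxygen O1 and the acetyl methyl C6, and the nitrogen N5 carries the methyl C2 and the methylene C3, which leads on to a ring carbon bearing a fluorophenyl group. The whole molecule reads as follows: `N12CCC/C(C1=NO[C@]2([CH2:3][N:5]([CH3:2])[C:4](=[O:1])[CH3:6])c1ccc(cc1)F)=C\c1cc(OC)c(-n2cc(C)nc2)cc1` The moving part is the bond C4-N5. What happens here is a turn around the bond from carbon to nitrogen in a tertiary amide. Before the turn C3 stands on the side of O1, and after the turn C2 does. A neural network potential named OrbMol v2 yielded geometries and energies.

The forecaster began from the link between C4 and N5, whose partial double bond came from the nitrogen lone pair feeding the carbonyl, and reasoned that this feeding was lost at the saddle, where the lone pair stood roughly perpendicular to the carbonyl pi system and the nitrogen began to pyramidalise. A simple tertiary acetamide, with nothing around it to steady its polar resting form, served as the starting estimate. The acetyl methyl C6 pressed on whichever nitrogen substituent stood on its side, and the heavy arm through C3 seemed to strain the resting forms a little and to relax on twisting, which trimmed the estimate. The two forms differed only in which group faced C6, and the forecaster placed C3 at the start on the oxygen side, clear of C6, with O1 perhaps in weak contact with nearby hydrogens. With the branching one atom away from the nitrogen, the penalty for bringing that arm against C6 looked small, and the end was judged slightly above the start. At the saddle the forecaster pictured the axis stretching toward a single bond between the carbonyl carbon and a pyramidal nitrogen.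

The scale is gas-phase electronic energy, from the starting form, unless said otherwise. The calculation yields a 24.5 kcal/mol barrier in electronic energy. The barrier rests on one initial conformer. With thermal terms added, the same step carries a free energy barrier of 23.9 kcal/mol at 298 K (low modes after Grimme). The guess of 16.0 kcal/mol for the barrier in electronic energy came out 8.5 kcal/mol too low. Counted from the start, the final form is 4.1 kcal/mol higher in electronic energy. The free energy of the step at 298 K comes to 3.9 kcal/mol. The forecast of 0.5 kcal/mol for the end minus the start in electronic energy proved 3.6 kcal/mol too low. The profile also holds 20.4 kcal/mol in electronic energy for the reverse step. C4-N5 stands at 1.44 Å in the transition state, against 1.36 Å before the turn and 1.37 Å after the turn. The guess for the axis at the transition state, 1.45 Å, was 0.01 Å too long. The angle sum at N5 goes from 359° before the turn to about 345° at the saddle and to 360° after the turn. At the saddle point both groups on N5 lean toward O1, one on each face of the carbonyl plane. At the transition state the torsion O1-C4-N5-C3 comes to 65°; it is about 5° before the turn and about 180° after the turn. Before the turn C4-O1 is 1.22 Å, at the transition state 1.20 Å, after the turn 1.22 Å. The potential stands in for ωB97M-V/def2-TZVPD. C4-C6 is 1.51 Å before the turn, 1.50 Å at the saddle and 1.52 Å after the turn. Just one of the two paths over the top was computed.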